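`CC(C)[SiH2:6][CH2:7][C:3]#[N:2]`

I start with what is drawn. Si6 carries two hydrogens and an isopropyl group. Its fourth neighbour is C7, a methylene carbon. C7 carries the cyano group, with C3 triple-bonded to N2. N2 stands at the end of the chain and has no other neighbour.

Here is the step: `CC(C)[SiH2:6][CH2:7][C:3]#[N:2]>>CC(C)[SiH2:6][N:2]=[C:3]=[CH2:7]`. The step drawn here, read from left to right, is a 1,3 shift of silicon from carbon to nitrogen in alpha-silyl nitriles.

I read the changes off the two sides. Si6-N2 forms. Si6-C7 breaks. C7-C3 rises to a double bond. C3-N2 is drawn triple on the left and double on the right. On the right N2 carries the silyl group, C3 stands between two double bonds, and C7 keeps its two hydrogens.

What should such a step look like from the structures alone? The forecaster pictured Si6 bound to C7 and N2 at once in a single transition state. It reasoned that silicon readily took on an extra neighbour. It argued that the new silicon-nitrogen bond was strong. It concluded that the transition state should be central. The breaking of Si6-C7 and the forming of Si6-N2 should run together. The forecaster expected one stage and no hidden intermediate. The forecaster judged the barrier by other silyl migrations through a cyclic arrangement.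

Now I turn to the calculation. The level is B3LYP-D3(BJ)/def2-SVP in the gas phase, the energies are given in electronic energy and a barrier is counted from the minimum at the reactant end of the path, unless something else is named. By bond order is meant the Wiberg bond order in the IAO basis, by charge the IAO charge.

I watch Si6-N2 and Si6-C7. 2% of the way along the stretch of the path in which the bonds change, the electronic energy at B3LYP-D3(BJ)/def2-SVP in the gas phase lies 17.2 kcal/mol above the minimum at the reactant end of the path; Si6-N2 measures 2.85 Å (bond order 0.04), Si6-C7 measures 1.94 Å (0.77).

Where does the transition state lie? 44% of the stretch of the path in which the bonds change lies before the transition state. The blind forecast that the transition state would be central holds: judged by how far the bond changes have come at the transition state, 51% on average (under 40% early, over 60% late), the transition state is central; the per cent of the stretch says where it lies on the way, which is another measure.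

Now its height. The calculation gives a barrier that comes to 52.3 kcal/mol in electronic energy above the minimum at the reactant end of the path at ωB97M-V/def2-TZVP//B3LYP-D3(BJ)/def2-SVP in the gas phase. Beside it stands a barrier that comes to 55.2 kcal/mol in electronic energy above the minimum at the reactant end of the path at B3LYP-D3(BJ)/def2-SVP in the gas phase. The blind forecast of 31.0 kcal/mol for the barrier in electronic energy above the minimum at the reactant end of the path at B3LYP-D3(BJ)/def2-SVP in the gas phase was 24.2 kcal/mol too low.

Do the two bonds change together? The blind forecast that the two bonds would change together along the path is left without a verdict here. I write down one mark for each bond. Si6-C7 reaches half of its change at 33% of the stretch of the path in which the bonds change, and Si6-N2 reaches half of its change at 54% of that stretch.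

For the shape of the whole path, the blind forecast that the path would run in one stage holds: the path runs in one stage.

I return to Si6-N2 and Si6-C7. 76% of the way along the stretch of the path in which the bonds change, the electronic energy at B3LYP-D3(BJ)/def2-SVP in the gas phase lies 31.9 kcal/mol above the minimum at the reactant end of the path; Si6-N2 measures 1.86 Å (bond order 0.68), Si6-C7 measures 2.98 Å (0.04). From the point at 76% of that stretch the energy has 24.6 kcal/mol yet to fall to the minimum at the product end of the path. The step as drawn has a reaction energy that comes to 7.3 kcal/mol in electronic energy between the minima at the two ends of the path at B3LYP-D3(BJ)/def2-SVP in the gas phase.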